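I start with the drawing: `[N:4]1(C)C[C@H]2[C@@]3(c4c(ccc(Cl)c4)CCc4c3cccc4)[C@H]2C1.[CH3:8][Br:2]>>c1cc(cc2[C@]3([C@H]4C[N+:4](C[C@H]43)(C)[CH3:8])c3c(CCc21)cccc3)Cl.[Br-:2]`. N4 bears a methyl group and two methylene carbons. C8 bears three hydrogens and Br2. The amine's ring has five atoms, and it shares a bond with a three-membered ring. The third carbon of that small ring is a spiro centre in a seven-membered ring, which is fused to two benzene rings, one of them bearing chlorine. In the product N4 bears four carbons and a formal positive charge, and Br2 is bromide with a formal negative charge. N4-C8 forms. C8-Br2 breaks. Both changing bonds meet at C8. As drawn, the step is a halide displacement at carbon by a tertiary amine.

I take one saddle point. How high is it? Does its height stay one number when I change the kind of energy? Does it stay one number when I change where the count begins?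

Before any energy, one convention: the scale is gas-phase electronic energy, from the isolated molecules, if nothing else is said. The neural network potential OrbMol v2 supplied both geometries and energies.

I begin with the bare electronic energy. The step carries a 20.0 kcal/mol barrier, in electronic energy, above the separate molecules. The path started from a single starting conformer.

Now I turn to free energy. Low modes after Grimme means that each vibration's entropy lies between that of a harmonic oscillator and that of a free rotor, closer to the rotor the softer the vibration, while zero-point energy and enthalpy stay harmonic. The step now carries a 32.6 kcal/mol barrier, in free energy (298 K, 1 atm, low modes treated after Grimme), above the separate molecules. In free energy, the barrier from the separated molecules lies 12.6 kcal/mol above its value in electronic energy.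

Next I ask about the zero. Where does the count begin? This step has two zeros. I keep the saddle point, go back to electronic energy, and take the second zero: this step carries a 23.3 kcal/mol barrier, in electronic energy, above the complex of the two partners. Counting from the two partners' complex instead of the isolated molecules puts 3.3 kcal/mol on the electronic barrier. In free energy, on that second zero, the step carries a 25.7 kcal/mol barrier, in free energy, above the complex of the two partners. The potential was fitted to ωB97M-V in def2-TZVPD.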